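Take the two molecules in turn and look at what sits on the atoms that react. In `C=C/[CH:8]=[N+:5](/C)[O-:9]` the carbon C8 carries a vinyl group and one hydrogen and is joined by a double bond to N5. That nitrogen bears a methyl group and a formal positive charge, and its neighbour O9 bears a formal negative charge. In `CC(C)[C:7]#[C:3]C` the two carbons of the triple bond carry different groups: C7 has an isopropyl group and C3 has a methyl group. Now you can write the step in full: `C=C/[CH:8]=[N+:5](/C)[O-:9].CC(C)[C:7]#[C:3]C>>C=C[C@H:8]1[N:5](C)[O:9][C:3](C)=[C:7]1C(C)C`. The step drawn here, read from left to right, is a 1,3-dipolar cycloaddition of a nitrone to an alkyne.

Read the right-hand side with care. C8 is now joined to C7 and O9 is joined to C3, so a ring of five atoms closes, running C8, N5, O9, C3, C7. It holds three carbons, one nitrogen and one oxygen. Two bonds form, C8-C7 and O9-C3. C8-N5 drops to a single bond, and C7-C3, drawn triple on the left, stands double in the new ring. The formal charges on N5 and O9 are gone from the drawing. The vinyl group stays on C8, the isopropyl group on C7 and the methyl group on C3.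

You need two conventions for the numbers ahead. Here the level is B3LYP-D3(BJ)/def2-SVP in the gas phase, energies are told in electronic energy and a barrier is measured from the complex of the two partners, save where something else is named. By bond order is meant the Wiberg bond order in the IAO basis.

Keep your eye on two pairs of atoms, C8 with C7 and O9 with C3. How far apart do they stand near the start of the stretch? At 1% of the stretch of the path in which the bonds change, the electronic energy at B3LYP-D3(BJ)/def2-SVP in the gas phase is 9.1 kcal/mol above the complex of the two partners, with C8-C7 at 2.71 Å (bond order 0.05), O9-C3 at 2.49 Å (0.06).

How high is the climb to the transition state? The calculation finds a barrier of 19.2 kcal/mol in electronic energy above the complex of the two partners at B3LYP-D3(BJ)/def2-SVP in the gas phase. Beside it stands a barrier of 21.0 kcal/mol in electronic energy above the complex of the two partners at ωB97M-V/def2-TZVP//B3LYP-D3(BJ)/def2-SVP in the gas phase.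

And where does the transition state lie? The transition state comes at 44% of the stretch of the path in which the bonds change. Judged by how far the bond changes have come at the transition state, 33% on average (under 40% early, over 60% late), the transition state is early; the per cent of the stretch says where it lies on the way, which is another measure. The path has a single stage.

Look again at the same pairs, C8-C7 and O9-C3: at 50% of the stretch of the path in which the bonds change, the electronic energy at B3LYP-D3(BJ)/def2-SVP in the gas phase is 18.7 kcal/mol above the complex of the two partners, with C8-C7 at 2.14 Å (bond order 0.41), O9-C3 at 1.99 Å (0.42). The point at 50% of that stretch is not the path's end: its energy stands 50.2 kcal/mol above the minimum at the product end of the path. The step carries a -31.5 kcal/mol reaction energy in electronic energy between the minima at the two ends of the path at B3LYP-D3(BJ)/def2-SVP in the gas phase.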